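On seeing the structures, the forecaster thought that neither molecule was strongly activated. The step in question is `C[CH:5]=[N+:3]=[N-:2].Cc1ccc(C[C:1]#[CH:6])cc1>>Cc1ccc(C[C:1]2=[CH:6][N:2]=[N:3][C@@H:5]2C)cc1`. The step drawn here, read from left to right, is a 1,3-dipolar cycloaddition of a diazo compound to an alkyne. Partner A is `C[CH:5]=[N+:3]=[N-:2]`, which bears N2, N3 and C5, and partner B is `[CH:6]#[C:1]Cc1ccc(C)cc1`, which bears C1 and C6. Partner A carries a methyl group and a hydrogen on C5, and its chain of C5, N3 and N2 ends in a nitrogen with a formal negative charge, while N3 bears a formal positive charge. Partner B is a terminal alkyne: C6 carries a hydrogen, and C1 carries a methylene group attached to a six-membered aromatic ring with a methyl group opposite. Two bonds form, C5-C1 and N2-C6, and C5, N3, N2, C6 and C1 close a ring of five atoms. C5-N3 is drawn double on the left and drops to a single bond on the right, and C1-C6 is drawn triple on the left and double on the right.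

The forecaster reasoned that the methyl group on C5 should lift the highest occupied orbital of partner A and lower the barrier a little. The forecaster judged partner B an ordinary terminal alkyne that carries only a benzyl substituent. The barrier should therefore stay near the usual value for additions of this sort, counted above the complex of the two partners. The forecaster argued that bond formation between two carbons should involve the stronger orbital interaction and should run further ahead. C5-C1 was therefore expected to be somewhat shorter than N2-C6 at the transition state. Both distances should stay far from their final bond lengths. The forecaster concluded that an exothermic step of this kind should have an early transition state rather than a central one.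

The saddle point in the calculation has a single imaginary frequency of 466i cm-1, and the path runs in one stage. Of the stretching of the two forming bonds in the imaginary mode, C5-C1 makes up 63%. The optimised structure has C5-C1 at 2.27 Å at the transition state. The forecast of 2.25 Å for C5-C1 was 0.02 Å too short, which counts as a hit. Its companion among the new contacts is N2-C6 at 2.31 Å. The forecast of 2.45 Å for N2-C6 was 0.14 Å too long, which counts as a hit. The product end serves as the yardstick, with C5-C1 at 1.50 Å at the product end of the path and N2-C6 at 1.43 Å.

How far have the bonds come? The charges are IAO charges and the bond orders are of Wiberg's kind, in the IAO basis, at B3LYP-D3(BJ)/def2-SVP. The bond order of C5-C1 at the transition state, 0.29, and that of N2-C6, 0.26, are about the same. The bonds already present in the partners stand at C5-N3 with a bond order of 1.31 at the transition state, C1-C6 with a bond order of 2.57 and N3-N2 with a bond order of 2.28. Counted against the whole path, C5-C1 stands at 29% of its change in bond order, and N2-C6 stands at 24% of its change in bond order. On average the two forming bonds stand at 26% of their change in bond order. The blind forecast that the transition state would be early holds: the saddle point is early.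

Charge also moves between the molecules at this point. Partner A has given up 0.11 e of charge at the transition state, and partner B has taken up 0.11 e of charge at the transition state. Partner A shows -0.23 e on C5 at the reactant end of the path and then -0.13 e on C5 at the transition state. Its terminal nitrogen shows -0.18 e on N2 at the reactant end of the path and then -0.10 e on N2 at the transition state. The alkyne carbons of partner B show -0.02 e on C1 at the reactant end of the path and then -0.07 e on C1 at the transition state, and -0.24 e on C6 at the reactant end of the path and then -0.26 e on C6 at the transition state.

The frontier orbitals give a further view of the pair. Partner A has the HOMO of partner A at -5.7 eV at B3LYP-D3(BJ)/def2-SVP and the LUMO of partner A at -1.2 eV at B3LYP-D3(BJ)/def2-SVP. Partner B has the HOMO of partner B at -6.5 eV at B3LYP-D3(BJ)/def2-SVP and the LUMO of partner B at -0.3 eV at B3LYP-D3(BJ)/def2-SVP. The gap from the HOMO of partner A to the LUMO of partner B at B3LYP-D3(BJ)/def2-SVP, 5.4 eV, and the gap from the HOMO of partner B to the LUMO of partner A at B3LYP-D3(BJ)/def2-SVP, 5.3 eV, are about the same.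

The energy of the step remains. What follows is electronic energy at ωB97M-V/def2-TZVP on geometries from B3LYP-D3(BJ)/def2-SVP in the gas phase, with each barrier counted from the complex of the two partners, wherever nothing else is named. The overall change is a -54.6 kcal/mol reaction energy at ωB97M-V/def2-TZVP//B3LYP-D3(BJ)/def2-SVP in the gas phase, in electronic energy, between the minima at the two ends of the path. The climb to the saddle point comes to a 19.0 kcal/mol barrier at ωB97M-V/def2-TZVP//B3LYP-D3(BJ)/def2-SVP in the gas phase, in electronic energy, above the complex of the two partners. The blind forecast of 14.0 kcal/mol for the barrier in electronic energy above the complex of the two partners at ωB97M-V/def2-TZVP//B3LYP-D3(BJ)/def2-SVP in the gas phase was 5.0 kcal/mol too low.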